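A: Start with what the forecaster could see. It had the drawn structures, the list of bonds that change, the method and the medium. It had no energy, no length and no bond order from the calculation.

B: And the structures themselves?

A: The reactant is `C[C:6]1(N)[O:9][CH2:5][O:1]1`, a ring of four atoms: C6, O9, C5 and O1. C6 carries a methyl group and an amino group, and C5 is a methylene carbon. The products are `C[C:6](N)=[O:9]` and `[O:1]=[CH2:5]`. In this step C6-O1 breaks and C5-O9 breaks. C6-O9 rises to a double bond, and C5-O1 rises to a double bond.

B: How did the forecaster weigh the two breaking bonds?

A: The forecaster reasoned that the substituents on the two carbons would decide it. It reasoned that a C6 without O1 would be supported by two neighbours with lone pairs, the amino nitrogen and O9. O1 was expected to take up negative charge while still attached to C5. The forecaster judged that this distortion should be cheap, so it expected C6-O1 to be long at the transition state.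

B: And C5-O9?

A: The forecaster argued, mistakenly, that C5 would have no such neighbour to support a positive charge; in fact a C5 without O9 would still have O1 and its lone pairs. It thought that O9 would still be engaged with C6. C5-O9 was therefore expected to be stretched to a lesser degree than C6-O1.

B: What about the position of the saddle point, and its height?

A: The forecaster expected the opening of the small ring and the two new carbonyl groups to release much energy. It reasoned that this should pull the transition state toward the reactant side. For the barrier, the forecaster thought that the amino group would bring the cost down.

B: Now the calculation. Geometry to begin with.

A: The ring starts with C6-O1 measuring 1.46 Å at the reactant end of the path and C5-O9 measuring 1.42 Å. The saddle point, where the reacting atoms still make up the ring of four, shows C6-O1 at 2.06 Å and C5-O9 at 1.62 Å at the transition state. Its vibrational analysis gives a single imaginary frequency of 657i cm-1.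

B: How do both stretches share in that mode?

A: In the calculation, of the stretching of the two breaking bonds in the imaginary mode, C6-O1 makes up 54%.

B: I want bond orders too. Define them.

A: Here by bond order is meant the Wiberg bond order in the IAO basis, by charge the IAO charge, at B3LYP-D3(BJ)/def2-SVP. The calculation gives C6-O1 with a bond order of 0.23 at the transition state and C5-O9 with a bond order of 0.63. In terms of progress, C6-O1 stands at 73% of its change in bond order, and C5-O9 stands at 35% of its change in bond order.

B: And the two bonds that stay?

A: The calculation gives C6-O9 with a bond order of 1.17 and C5-O1 with a bond order of 1.28.

B: The forecaster spoke of charge on O1. What does the calculation put there?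

A: It gives -0.46 e on O1 at the reactant end of the path and then -0.64 e on O1 at the transition state. For the carbon it gives 0.50 e on C6 at the reactant end of the path and 0.52 e on C6 at the transition state.

B: How does the path look as a whole?

A: According to the calculation, along the path the bonds change in one stage. Over both bonds, on average the two breaking bonds stand at 54% of their change in bond order at the transition state.

B: Then the energies. State the convention.

A: For the energies, what follows is electronic energy at ωB97M-V/def2-TZVP on geometries from B3LYP-D3(BJ)/def2-SVP in the gas phase wherever nothing else is named, with each barrier counted from the minimum at the reactant end of the path. The calculation gives a barrier of 23.1 kcal/mol in electronic energy above the minimum at the reactant end of the path at ωB97M-V/def2-TZVP//B3LYP-D3(BJ)/def2-SVP in the gas phase. For the whole step it gives a reaction energy of -13.7 kcal/mol in electronic energy between the minima at the two ends of the path at ωB97M-V/def2-TZVP//B3LYP-D3(BJ)/def2-SVP in the gas phase.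

B: Does the choice of functional matter for the climb?

A: By the calculation, the same saddle point gives a barrier in electronic energy above the minimum at the reactant end of the path in the gas phase of 21.2 kcal/mol at B3LYP-D3(BJ)/def2-SVP, 25.2 kcal/mol at M06-2X/def2-TZVP and 23.1 kcal/mol at ωB97M-V/def2-TZVP.

B: Go through the guesses one at a time. The leaving oxygen?

A: On that length, the blind forecast of 2.10 Å for C6-O1 at the transition state came out 0.04 Å too long, which counts as a hit.

B: The other breaking bond?

A: There, the forecast of 1.65 Å for C5-O9 came out 0.03 Å too long, which counts as a hit.

B: The height?

A: On the energy, the blind forecast of 26.0 kcal/mol for the barrier in electronic energy above the minimum at the reactant end of the path at ωB97M-V/def2-TZVP//B3LYP-D3(BJ)/def2-SVP in the gas phase came out 2.9 kcal/mol too high.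

B: And where the saddle point lies?

A: On that point, the blind forecast that the transition state would be early does not hold: the saddle point is central.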